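Question: what happens to the bonds in the step `CS[C:5](=[S:4])[O:9][c:1]1ccc(N(C)C(C)=O)cc1>>CS[C:5]([S:4][c:1]1ccc(N(C)C(C)=O)cc1)=[O:9]`, and what does it cost?

Answer: C1-S4 has to form and C1-O9 has to break. As drawn, from left to right, this step is a 1,3 shift of an aryl group from oxygen to sulfur in O-aryl thiono compounds. In the reactant the ring carbon C1 is joined to O9, and O9 is joined to C5, which also bears a methylsulfanyl group and is doubly bonded to S4. The drawn product has C5 doubly bonded to O9 and singly bonded to S4, so O9-C5 rises to a double bond and C5-S4 drops to a single bond. Across the ring from C1, in the para position, stands an amide nitrogen with a methyl group and an acetyl group on it, and the drawing leaves that group unchanged on both sides.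

For what comes next, charges are IAO charges and bond orders are Wiberg bond orders in the IAO basis, at B3LYP-D3(BJ)/def2-SVP. How long are C1-S4 and C1-O9 at the transition state, and how far has each come? What happens to the charges on the reacting atoms? How high is the barrier, and where does the step end?

The optimised reactant has C1-O9 measuring 1.39 Å at the reactant end of the path, and the optimised product has C1-S4 measuring 1.78 Å at the product end of the path. The saddle point between them has 2.30 Å for C1-S4 and 1.86 Å for C1-O9 at the transition state. Its two reacting bonds to the ring carbon show a bond order of 0.53 for C1-S4 and a bond order of 0.43 for C1-O9. Around C5 the same structure has a bond order of 1.42 for O9-C5 and a bond order of 1.32 for C5-S4. On average the two forming and breaking bonds stand at 53% of their change in bond order, and C1-O9 and C1-S4 are about equally far along at the transition state. The step has a synchronicity of 0.97 at the transition state. The calculation adds that this is a central transition state and that along the path the bonds change in one stage.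

Which of the two heteroatoms gives up electron density as the ring moves across? S4 carries a charge of -0.15 e on S4 at the reactant end of the path and a charge of -0.04 e on S4 at the transition state. O9 carries a charge of -0.29 e on O9 at the reactant end of the path and a charge of -0.37 e on O9 at the transition state. The migrating carbon C1 carries a charge of 0.20 e on C1 at the reactant end of the path and a charge of 0.16 e on C1 at the transition state.

Now the energy. Energies are given in enthalpy at ωB97M-V/def2-TZVP//B3LYP-D3(BJ)/def2-SVP in the gas phase and a barrier is counted from the minimum at the reactant end of the path, unless something else is named. The calculation gives a barrier that comes to 39.6 kcal/mol above the minimum at the reactant end of the path, in enthalpy at ωB97M-V/def2-TZVP//B3LYP-D3(BJ)/def2-SVP in the gas phase.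

Does a change of medium move the barrier?

At B3LYP-D3(BJ)/def2-SVP, in electronic energy, the SMD (solvation model based on density) continuum model of acetonitrile in place of the gas phase raises the barrier, counted from the reactant at its lowest located minimum, by 1.3 kcal/mol. In the other medium, at B3LYP-D3(BJ)/def2-SVP, in electronic energy, the SMD (solvation model based on density) continuum model of toluene in place of the gas phase moves the barrier, counted from the reactant at its lowest located minimum, by 0.6 kcal/mol: the two values count as about the same.

Where does the step end? The two ends of the path are separated by a reaction energy that comes to -15.0 kcal/mol between the minima at the two ends of the path, in enthalpy at ωB97M-V/def2-TZVP//B3LYP-D3(BJ)/def2-SVP in the gas phase.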